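The question: in the step `O=C1CC[N+:6](=[CH2:3])[N-:2]1.Brc1ccc([C:8]#[CH:1])cc1>>O=C1CC[N:6]2[CH2:3][C:8](c3ccc(Br)cc3)=[CH:1][N:2]12`, which bonds are new on the product side, which are gone, and what sits at the reacting atoms? On the left, `O=C1CC[N+:6](=[CH2:3])[N-:2]1` has a methylene group, C3, joined by a double bond to N6, which bears a positive formal charge; N6 is bonded to N2, which bears a negative formal charge and is bonded to the carbonyl carbon. Its partner `Brc1ccc([C:8]#[CH:1])cc1` is a terminal alkyne: C1 bears one hydrogen, and C8 bears a benzene ring with a bromine atom para to C8. As drawn, from left to right, this step is a 1,3-dipolar cycloaddition of an azomethine imine to an alkyne. The ring of the first reactant has five members: the two nitrogens, the carbonyl carbon and two methylene carbons. On the product side stands one molecule, `O=C1CC[N:6]2[CH2:3][C:8](c3ccc(Br)cc3)=[CH:1][N:2]12`, with no formal charges. It is a bicycle of two five-membered rings that share a nitrogen-nitrogen bond. Two bonds form: C3-C8 joins the methylene carbon to the alkyne carbon that bears the benzene ring, and N2-C1 joins the negatively charged nitrogen to the alkyne carbon that bears the hydrogen. No bond breaks as drawn. C3-N6 drops to a single bond, and C8-C1, triple on the left, is a double bond on the right. In the product, N2 is bonded to three heavy atoms: the carbonyl carbon, N6 and C1. N6 is also bonded to three: a ring methylene carbon, N2 and C3. By reaction energy is meant the difference between the separate, relaxed molecules of the two sides; one set of geometries, optimised at B3LYP-D3(BJ)/def2-SVP, serves both levels; the energies are electronic, in the gas phase. This step's reaction energy is -62.3 kcal/mol at B3LYP-D3(BJ)/def2-SVP and -52.9 kcal/mol at B3LYP-D3(BJ)/def2-TZVP, a shift of +9.4 kcal/mol. Among the 448 steps counted for this class, the median shift is +9.2 kcal/mol, with eight of ten between +8.2 kcal/mol and +10.2 kcal/mol; this step is among those counted and lies inside that span. For a further step in this class, the class's rule gives that step's reaction energy at B3LYP-D3(BJ)/def2-TZVP as the one at B3LYP-D3(BJ)/def2-SVP plus 9.2 kcal/mol, with a margin of 1.0 kcal/mol (how far that span reaches from its median); it is the shift's spread that the margin measures: how near either level comes to the true value is another matter. Worked on this step, -62.3 kcal/mol plus 9.2 kcal/mol makes -53.1 kcal/mol; the calculation at B3LYP-D3(BJ)/def2-TZVP has -52.9 kcal/mol; the two values lie 0.2 kcal/mol apart, inside the margin; without the median shift the two values lie 9.4 kcal/mol apart.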